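Which groups sit on the reacting atoms? The isopropyl member runs as `CC(C)/[CH:1]=[S+:6]/[O-:9].C[C:7]#[C:2]Br>>CC(C)[C@@H:1]1[S:6][O:9][C:7](C)=[C:2]1Br`, and the 4-methoxyphenyl member as `COc1ccc(/[CH:1]=[S+:6]/[O-:9])cc1.C[C:7]#[C:2]Br>>COc1ccc([C@@H:1]2[S:6][O:9][C:7](C)=[C:2]2Br)cc1`. In both, C1 is doubly bonded to S6, S6 carries O9, and the formal charges stand plus on S6 and minus on O9. The alkyne partner is the same in both: C2 bears bromine and C7 bears a methyl group. The group that varies stands directly on C1, an atom that takes on a new bond.

What must happen to these atoms? C1-C2 forms, O9-C7 forms, C1-S6 drops to a single bond, and C2-C7 drops from a triple to a double bond. The atoms C1, S6, O9, C7 and C2 end up in one ring of five.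

What should the change on C1 do to the barrier? The forecaster reasoned that the aryl ring would stabilise the separated reactant by conjugation with the carbon-sulfur double bond. It expected that conjugation to be largely lost at the transition state. It thought the ring would win back only part of it there. The isopropyl group should offer no such stabilisation in the reactant. The forecaster concluded that the isopropyl member would have the lower barrier. It also guessed how wide the gap between the two would be.

Now the energies. What follows is electronic energy at ωB97M-V/def2-TZVP on geometries from B3LYP-D3(BJ)/def2-SVP in the gas phase wherever nothing else is named, with each barrier counted from the separated molecules. The blind forecast that the isopropyl member would have the lower barrier does not hold: the barrier in electronic energy above the separated molecules at ωB97M-V/def2-TZVP//B3LYP-D3(BJ)/def2-SVP in the gas phase for the isopropyl member, 20.1 kcal/mol, is higher than that for the 4-methoxyphenyl member, 17.7 kcal/mol. In the calculation, the barrier in electronic energy above the separated molecules at ωB97M-V/def2-TZVP//B3LYP-D3(BJ)/def2-SVP in the gas phase of the 4-methoxyphenyl member lies 2.4 kcal/mol below that of the isopropyl member. On the size of the gap, the blind forecast of 2.5 kcal/mol for the gap by which the isopropyl member would lie below the other, both barriers taken in electronic energy above the separated molecules at ωB97M-V/def2-TZVP//B3LYP-D3(BJ)/def2-SVP in the gas phase, came out 4.9 kcal/mol too large.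

How far have the bonds come at each transition state? The bond orders are of Wiberg's kind, in the IAO basis, at B3LYP-D3(BJ)/def2-SVP. Across the pair, the two members are about the same in the mean share of their change in bond order that the two forming bonds have made, the share of its change in bond order that C1-C2 has made, the share of its change in bond order that O9-C7 has made and the synchronicity, all at the transition state.

The group that varies stands at one end of C1-C2. Within the 4-methoxyphenyl member, C1-C2 and O9-C7 are about equally far along at the transition state of the 4-methoxyphenyl member. Along the reaction path, the transition state is early in both members.

Where does each step end? Each member ends in its ring product. The reaction energy in electronic energy between the separate, relaxed molecules of the two sides at ωB97M-V/def2-TZVP//B3LYP-D3(BJ)/def2-SVP in the gas phase for the isopropyl member, -59.8 kcal/mol, is lower than that for the 4-methoxyphenyl member, -57.5 kcal/mol.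

The same pair can also be read at the level of the geometries. The barrier in electronic energy above the separated molecules at B3LYP-D3(BJ)/def2-SVP in the gas phase for the isopropyl member, 9.5 kcal/mol, is higher than that for the 4-methoxyphenyl member, 8.4 kcal/mol.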